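`Cl[C:8]#[CH:9].C[B:7](Cl)[Cl:3]`

Which bonds have to be made and which broken? You read C9-B7 and C8-Cl3 as the two new ones, and B7-Cl3 as the one that goes, off `Cl[C:8]#[CH:9].C[B:7](Cl)[Cl:3]>>C[B:7](Cl)/[CH:9]=[C:8](/Cl)[Cl:3]`. As drawn, from left to right, this step is a haloboration of an alkyne, boron and the halogen adding to one side over four centres. What stands on the left? Two molecules: the alkyne `[CH:9]#[C:8]Cl`, with a chlorine on C8 and a hydrogen on C9, and the borane `C[B:7](Cl)[Cl:3]`, whose B7 carries a methyl group and two chlorines, one of them Cl3. What stands on the right? One molecule, `C[B:7](Cl)[CH:9]=[C:8](Cl)[Cl:3]`, in which boron sits on an alkene carbon. Which alkyne carbon takes boron? As drawn, the hydrogen-bearing end, C9, forms C9-B7. The chlorine-bearing end, C8, forms C8-Cl3, and it now carries two chlorines. At B7, C9 takes the place of Cl3. And the bond between the two carbons? C9-C8 is drawn triple on the left and double on the right.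

The two reaction energies told here are taken between the separate, relaxed molecules of the two sides, as the product side's energy less the reactant side's; energies, geometries and harmonic frequencies alike come from B3LYP-D3(BJ)/def2-SVP, gas phase; throughout this class two molecules become one; each species counts as an ideal gas at 1 atm, 298.15 K. In electronic energy the reaction energy is -25.4 kcal/mol, in free energy -12.0 kcal/mol: this step's correction comes to +13.4 kcal/mol. The entropy term alone comes to +11.5 kcal/mol: the product is one molecule where two moved and turned freely, and that motion is now vibration; beside the entropy term stands +1.9 kcal/mol of zero-point energy and thermal enthalpy. Leaving the class aside and counting all 22,021 computed steps in which two molecules become one, none larger than 28 non-hydrogen atoms, +18.1 kcal/mol is the median correction, and from +16.1 kcal/mol to +19.7 kcal/mol lie four in five; for a similar step of a class not counted here: add 18.1 kcal/mol to its electronic reaction energy; margin 2.0 kcal/mol. That margin comes from the classes counted, most of them cycloadditions, and does not hold for every class: many steps that join two molecules add only about 15 kcal/mol. Narrowed to this class (62 counted steps) the median correction is +13.7 kcal/mol and four in five fall between +12.6 kcal/mol and +14.6 kcal/mol; the step told here stands inside that range. Knowing the class sharpens the estimate: add 13.7 kcal/mol to the electronic reaction energy of a further step to reach the one in free energy, margin 1.1 kcal/mol, that range's farthest reach from its median; the two margins come from how far the corrections scatter; the error of the level itself is in neither. Here the rule by the count of molecules yields -7.3 kcal/mol and the calculation -12.0 kcal/mol: a gap of 4.7 kcal/mol, outside that rule's margin of 2.0 kcal/mol. With the class known, -25.4 kcal/mol plus 13.7 kcal/mol comes to -11.7 kcal/mol, which leaves 0.3 kcal/mol to the computed -12.0 kcal/mol, inside the class's margin of 1.1 kcal/mol; of the two the class's rule lands nearer.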